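Look at the drawing with me, and ask what sits at the atoms that react: `O=c1o[cH:1][cH:6][cH:8][cH:4]1.C[C:2](C1CC1)=[CH2:5]>>C[C@:2]1(C2CC2)[C@H:1]2OC(=O)[C@H:4]([CH:8]=[CH:6]2)[CH2:5]1`. As drawn, from left to right, this step is a Diels-Alder reaction of a 2-pyrone with an alkene. What does the pyrone bring? Its ring runs from the carbonyl carbon through the ring oxygen to C1, C6, C8 and C4, and back to the carbonyl carbon. You find C1 next to the ring oxygen and C4 next to the carbonyl carbon, and each of them carries one hydrogen. And the alkene? You see a methylene end at C5, while C2 bears a methyl group and a cyclopropyl group. Which bonds change? C4 meets C5 and C1 meets C2: C4-C5 forms and C1-C2 forms. C5-C2 drops to a single bond, as do C6-C1 and C4-C8, and C8-C6 rises to a double bond. What is new in the product? You now have a six-membered carbon ring, bridged across C1 and C4 by the ring oxygen and the carbonyl carbon, and C2 bears methyl, cyclopropyl, C1 and C5. Counted from the separated molecules: electronic energies, gas phase, geometries from B3LYP-D3(BJ)/def2-SVP throughout. This step's barrier reads 17.2 kcal/mol at B3LYP-D3(BJ)/def2-SVP and 21.7 kcal/mol at ωB97M-V/def2-TZVP, a move by +4.5 kcal/mol. For that change the class's median is +4.7 kcal/mol over 180 steps computed alike; eight of ten lie between +3.9 kcal/mol and +6.2 kcal/mol; this step lies inside that span. For a next step computed alike expect the barrier at ωB97M-V/def2-TZVP within 1.5 kcal/mol of its barrier at B3LYP-D3(BJ)/def2-SVP plus the class's median: the sum lay that near in eight of ten or more of the steps counted. Left as it stands, this step's 17.2 kcal/mol at B3LYP-D3(BJ)/def2-SVP lies 4.5 kcal/mol from its barrier at ωB97M-V/def2-TZVP; once the median is added the distance is 0.2 kcal/mol (the sum: 21.9 kcal/mol): within the allowance. This step is not among the 180 steps counted.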